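`C[Si](C)(C)C[n:9]1[n:4][n:2][c:1](C)[n:5]1`

Let me start with what sits where. C1 carries a methyl group. N9 carries a methylene group, and that methylene leads on to a silicon with three methyl groups. N2, N4 and N5 carry no substituent. The ring has five atoms: N9, N4, N2, C1 and N5. C1 is joined to N2 and to N5. N9 is joined to N4 and to N5.

I write the step down as drawn: `C[Si](C)(C)C[n:9]1[n:4][n:2][c:1](C)[n:5]1>>C[Si](C)(C)C[N-:9][N+:5]#[C:1]C.[N:2]#[N:4]`.

As drawn, from left to right, this step is a loss of dinitrogen from a 2,5-disubstituted tetrazole to a nitrile imine.

Now I read off the bonds. Two bonds break, C1-N2 and N9-N4. N2 and N4 leave as the dinitrogen molecule. N9, N5 and C1 stay on as a chain of three atoms, with the methyl group at one end and the silicon-bearing group at the other.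

What should that cost? I take the reasoning of a forecaster who saw the structures alone. The forecaster reasoned that the cost would lie in giving up the stabilisation of the ring and in making a charge-separated dipole. It expected dinitrogen to pay back only part of that. It thought the methyl group on C1 and the group on N9 would each lower the barrier a little.

The forecaster judged N9-N4 to be the weak link. It expected N9-N4 to lengthen first, with the stronger C1-N2 lagging. It expected a late transition state, since the dipole and the dinitrogen would appear only once both bonds were largely gone. The forecaster expected a single saddle with no intermediate, so the path should run in one stage.

Now I follow the path from the reactant end. What follows is electronic energy at B3LYP-D3(BJ)/def2-SVP in the gas phase wherever nothing else is named, with each barrier counted from the minimum at the reactant end of the path. The charges are IAO charges and the bond orders are of Wiberg's kind, in the IAO basis.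

I put my eye on the two breaking bonds, C1-N2 and N9-N4. At 23% of the stretch of the path in which the bonds change the electronic energy at B3LYP-D3(BJ)/def2-SVP in the gas phase is 29.1 kcal/mol above the minimum at the reactant end of the path, with C1-N2 at 1.40 Å (bond order 1.16), N9-N4 at 1.76 Å (0.82).

Where does the transition state lie? The transition state lies at 58% of the stretch of the path in which the bonds change. The blind forecast that the transition state would be late holds: judged by how far the bond changes have come, the transition state is late.

How high is the saddle? The calculation gives a barrier of 45.3 kcal/mol in electronic energy above the minimum at the reactant end of the path at B3LYP-D3(BJ)/def2-SVP in the gas phase. Beside it stands a barrier of 52.2 kcal/mol in electronic energy above the minimum at the reactant end of the path at ωB97M-V/def2-TZVP//B3LYP-D3(BJ)/def2-SVP in the gas phase. The blind forecast of 37.0 kcal/mol for the barrier in electronic energy above the minimum at the reactant end of the path at B3LYP-D3(BJ)/def2-SVP in the gas phase lies 8.3 kcal/mol under the calculated value.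

On to the sequence of the two bond changes. The blind forecast that N9-N4 would change before C1-N2 along the path has the numbers leaning in its favour: early on the path they put N9-N4 ahead, though not by enough on every measure for a firm call.

And the shape of the path? The forecast that the path would run in one stage holds: the path runs in one stage.

Once more I check C1-N2 and N9-N4. At 98% of the stretch of the path in which the bonds change the electronic energy at B3LYP-D3(BJ)/def2-SVP in the gas phase is 34.5 kcal/mol above the minimum at the reactant end of the path, with C1-N2 at 2.44 Å (bond order 0.08), N9-N4 at 2.48 Å (0.09).

The point at 98% of that stretch is not the path's end: its energy stands 8.2 kcal/mol above the minimum at the product end of the path. In the calculation the step has a reaction energy in electronic energy between the minima at the two ends of the path at B3LYP-D3(BJ)/def2-SVP in the gas phase that comes to 26.3 kcal/mol.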